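A: In `c1ccc(/[CH:7]=[CH:4]\[CH2:2][SiH3:6])cc1>>c1ccc([C@H:7]([SiH3:6])[CH:4]=[CH2:2])cc1`, the bond Si6-C7 has to form and the bond Si6-C2 has to break.

B: What happens to the carbon chain?

A: C4-C7 drops to a single bond, and C2-C4 rises to a double bond. The silyl group leaves the methylene end, C2, and lands on C7, the carbon that carries the phenyl ring. As drawn, the product has C7 bonded to four different groups: the ring, the silyl group, hydrogen and C4.

A: The step drawn here, read from left to right, is a 1,3-silyl shift of an allylsilane.

B: Then let us set out what is open. How high is the saddle point? From which starting point is that height counted? Does the height move with the level of theory or with the surrounding medium? And where does the step end, relative to where it began?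

A: Our convention comes next: barriers are counted from the reactant at its lowest located minimum; unless something else is named they are given in electronic energy, in the gas phase, at ωB97M-V/def2-TZVP//B3LYP-D3(BJ)/def2-SVP. For this shift the calculation finds a barrier in electronic energy above the reactant at its lowest located minimum at ωB97M-V/def2-TZVP//B3LYP-D3(BJ)/def2-SVP in the gas phase that comes to 48.5 kcal/mol.

B: The path has a minimum of its own at the reactant end. What does the count from that point give?

A: The same saddle point then has a barrier in electronic energy above the minimum at the reactant end of the path at ωB97M-V/def2-TZVP//B3LYP-D3(BJ)/def2-SVP in the gas phase that comes to 47.9 kcal/mol.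

B: Now the level of theory. What do other levels give on the same geometries?

A: Keeping the structures of the saddle point and of the minima on both sides as B3LYP-D3(BJ)/def2-SVP gave them, the barrier in electronic energy above the reactant at its lowest located minimum in the gas phase is 48.6 kcal/mol at B3LYP-D3(BJ)/def2-SVP, 49.9 kcal/mol at B3LYP/6-31G(d), 47.1 kcal/mol at B3LYP-D3(BJ)/def2-TZVP, 49.1 kcal/mol at ωB97X-D/def2-TZVP and 48.5 kcal/mol at ωB97M-V/def2-TZVP.

B: And set against the level of the geometries, what does each change do?

A: Take them in turn: going from B3LYP-D3(BJ)/def2-SVP to B3LYP/6-31G(d)//B3LYP-D3(BJ)/def2-SVP, in electronic energy in the gas phase, raises the barrier, counted from the reactant at its lowest located minimum, by 1.2 kcal/mol. Next, going from B3LYP-D3(BJ)/def2-SVP to B3LYP-D3(BJ)/def2-TZVP//B3LYP-D3(BJ)/def2-SVP, in electronic energy in the gas phase, lowers the barrier, counted from the reactant at its lowest located minimum, by 1.5 kcal/mol. And for the third change, going from B3LYP-D3(BJ)/def2-SVP to ωB97X-D/def2-TZVP//B3LYP-D3(BJ)/def2-SVP, in electronic energy in the gas phase, moves the barrier, counted from the reactant at its lowest located minimum, by 0.5 kcal/mol, which counts as about the same.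

B: What about a continuum around the molecule?

A: Start with one solvent: going from the gas phase to a conductor-like polarizable continuum model of acetonitrile at B3LYP-D3(BJ)/def2-SVP, in electronic energy, moves the barrier, counted from the reactant at its lowest located minimum, by 0.9 kcal/mol, which counts as about the same. Under its second model, going from the gas phase to the SMD (solvation model based on density) continuum model of acetonitrile at B3LYP-D3(BJ)/def2-SVP, in electronic energy, moves the barrier, counted from the reactant at its lowest located minimum, by 0.6 kcal/mol, which counts as about the same.

B: And the other solvent?

A: Going from the gas phase to a conductor-like polarizable continuum model of toluene at B3LYP-D3(BJ)/def2-SVP, in electronic energy, moves the barrier, counted from the reactant at its lowest located minimum, by 0.5 kcal/mol, which counts as about the same. Under its second model, going from the gas phase to the SMD (solvation model based on density) continuum model of toluene at B3LYP-D3(BJ)/def2-SVP, in electronic energy, moves the barrier, counted from the reactant at its lowest located minimum, by 0.2 kcal/mol, which counts as about the same.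

B: Where does the step lead?

A: The step has a reaction energy of 4.1 kcal/mol in electronic energy between the minima at the two ends of the path at B3LYP-D3(BJ)/def2-SVP in the gas phase. It also has a reaction energy of 3.0 kcal/mol in electronic energy between the minima at the two ends of the path at ωB97M-V/def2-TZVP//B3LYP-D3(BJ)/def2-SVP in the gas phase.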